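`c1ccc([C:9]#[N+:8][CH2-:7])cc1.C/[CH:6]=[CH:2]\C(F)(F)F`

Two bonds have to be made, C9-C2 and C7-C6, in the reaction `c1ccc([C:9]#[N+:8][CH2-:7])cc1.C/[CH:6]=[CH:2]\C(F)(F)F>>C[C@@H:6]1[CH2:7][N:8]=[C:9](c2ccccc2)[C@@H:2]1C(F)(F)F`. As drawn, from left to right, this step is a 1,3-dipolar cycloaddition of a nitrile ylide to an alkene. Take nothing on trust here, and begin with what the drawing itself can vouch for. In one reactant, `[CH2-:7][N+:8]#[C:9]c1ccccc1`, a chain of three atoms runs from C9 through N8 to C7. C9 carries the phenyl ring, N8 bears the formal positive charge, and C7, a methylene end, bears the formal negative charge. In the other reactant, `C/[CH:6]=[CH:2]\C(F)(F)F`, C2 carries the trifluoromethyl group and C6 carries the methyl group, and the two are joined by a double bond. C9 has to reach C2, and C7 has to reach C6. C2-C6 drops to a single bond, and C9-N8 drops from a triple to a double bond. C7-N8 is drawn single on both sides of the arrow. The product, `C[C@@H]1CN=C(c2ccccc2)[C@@H]1C(F)(F)F`, holds a five-membered ring, and the phenyl, methyl and trifluoromethyl groups all stand on it, with no formal charge left anywhere.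

That much is drawing. A number needs its terms stated before it can be weighed. Unless the sentence names something else, read every energy as electronic energy at B3LYP-D3(BJ)/def2-SVP in the gas phase and every barrier as measured from the complex of the two partners. Bond orders are Wiberg bond orders in the IAO basis.

How high is the barrier, then? The calculation gives a 5.0 kcal/mol barrier in electronic energy above the complex of the two partners at B3LYP-D3(BJ)/def2-SVP in the gas phase. Beside it stands a 6.9 kcal/mol barrier in electronic energy above the complex of the two partners at ωB97M-V/def2-TZVP//B3LYP-D3(BJ)/def2-SVP in the gas phase. Where along the path does the transition state sit? 34% of the stretch of the path in which the bonds change lies before the transition state. A sceptic asks about the bonds as well. How far have the forming bonds come at that saddle point? At the transition state the two forming bonds stand, on average, at 23% of their change in bond order; under 40% counts as early and over 60% as late, so it is early; the per cent of the stretch measures something else, the place on the way. The path runs in one stage.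

What do C9-C2 and C7-C6 measure further along? The point at 51% of the stretch of the path in which the bonds change has an electronic energy at B3LYP-D3(BJ)/def2-SVP in the gas phase of 0.5 kcal/mol above the complex of the two partners, with 2.36 Å for C9-C2 (bond order 0.42), 2.12 Å for C7-C6 (0.54). C9 and C2 remain atoms to watch, and C7 and C6 with them. How close have those two pairs come at the furthest point worth testing? The point at 97% of that stretch has an energy of -42.8 kcal/mol, with 1.80 Å for C9-C2 (bond order 0.87), 1.57 Å for C7-C6 (0.96). The point at 97% of that stretch is not the path's end: its energy stands 23.9 kcal/mol above the minimum at the product end of the path. The step as a whole has a -66.7 kcal/mol reaction energy in electronic energy between the minima at the two ends of the path at B3LYP-D3(BJ)/def2-SVP in the gas phase. For steps of this kind the more reliable ωB97M-V/def2-TZVP puts the reaction energy about 8 kcal/mol lower than B3LYP-D3(BJ)/def2-SVP does, which would make it about -75 kcal/mol for this step.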